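How much of the new ring bond exists when this open chain reaches its saddle point?

I start with the drawing: `CC(C)/[N:8]=[C:3](\C)[N-:5][N+:2]#[C:1]c1ccoc1>>CC(C)[n:8]1[c:3](C)[n:5][n:2][c:1]1-c1ccoc1`.

The step drawn here, read from left to right, is a ring closure of an N-imidoyl nitrile imine to a 4H-1,2,4-triazole.

I read the left side atom by atom. N8 carries the isopropyl group and is double-bonded to C3. C3 carries a methyl group and is joined to N5, which bears the negative formal charge. N5 is joined to N2, which bears the positive formal charge. N2 is triple-bonded to C1, and C1 carries a furan ring.

Now the right side. One bond forms: C1-N8. The product ring has five atoms. Its ring also redraws the chain. N5-C3 rises to a double bond. C3-N8 drops to a single bond. C1-N2 is drawn triple on the left and double on the right. No bond is drawn as breaking.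

That leaves me three questions. How far apart are C1 and N8 at the saddle point? How far have the bonds of the chain moved there? Does charge shift between the two closing atoms?

I take distance now. The optimised saddle point has C1-N8 measuring 2.51 Å at the transition state. The finished ring has C1-N8 measuring 1.39 Å at the product end of the path.

Next, the bond orders. By bond order is meant the Wiberg bond order in the IAO basis, by charge the IAO charge, at B3LYP-D3(BJ)/def2-SVP. The saddle point has C1-N8 with a bond order of 0.17 at the transition state. C1-N8 has covered 10% of the way to its product bond order. I turn to the chain. There I find N5-C3 with a bond order of 1.14, C1-N2 with a bond order of 2.20 and C3-N8 with a bond order of 1.72. I can place the saddle point now: this is an early transition state.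

Charge is my third question. The open chain has a charge of 0.08 e on C1 at the reactant end of the path and a charge of -0.38 e on N8. The saddle point has a charge of 0.12 e on C1 at the transition state and a charge of -0.37 e on N8.

Now the energy. How high is the climb? What follows is free energy (harmonic, 1 atm) at PBE0-D3(BJ)/def2-TZVP on geometries from B3LYP-D3(BJ)/def2-SVP in the gas phase, with each barrier counted from the minimum at the reactant end of the path, wherever nothing else is named. The calculation gives a 5.3 kcal/mol barrier at PBE0-D3(BJ)/def2-TZVP//B3LYP-D3(BJ)/def2-SVP in the gas phase, in free energy (harmonic, 1 atm), above the minimum at the reactant end of the path.

Does a continuum of acetonitrile move that climb? Going from the gas phase to the SMD (solvation model based on density) continuum model of acetonitrile at B3LYP-D3(BJ)/def2-SVP, in electronic energy, moves the barrier, counted from the minimum at the reactant end of the path, by 0.3 kcal/mol: the two values count as about the same.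

One thing remains: where does the step end? In the calculation, the ring closure ends with a reaction energy of -51.7 kcal/mol at PBE0-D3(BJ)/def2-TZVP//B3LYP-D3(BJ)/def2-SVP in the gas phase, in free energy (harmonic, 1 atm), between the minima at the two ends of the path.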